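`C[SiH:6](C)[CH2:4][C:5](c1c(F)c(F)c(F)c(F)c1F)=[O:9]`

Look at the groups around the reacting atoms, and start with silicon. Si6 carries two methyl groups and one hydrogen, and its fourth bond goes to C4. C4 is a methylene carbon, and its other neighbour besides its two hydrogens is C5. C5 is a carbonyl carbon: it is double-bonded to O9 and carries a pentafluorophenyl ring. Here is the reaction as drawn: `C[SiH:6](C)[CH2:4][C:5](c1c(F)c(F)c(F)c(F)c1F)=[O:9]>>C[SiH:6](C)[O:9][C:5](c1c(F)c(F)c(F)c(F)c1F)=[CH2:4]`. The step drawn here, read from left to right, is a 1,3-shift of a silyl group from carbon to oxygen.

What are you looking at on the left? A ketone, with the pentafluorophenyl ring on one side of the carbonyl group and the dimethylsilylmethyl group on the other. That ring has six carbons: one is bonded to C5, and the other five each carry a fluorine. O9 has a single neighbour, C5.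

Which bonds change? Take them one at a time. The Si6-C4 bond breaks. Si6-O9 is the new bond. C5-O9 drops to a single bond, and C4-C5 rises to a double bond. So one bond breaks, one forms, and two change their order. Does anything happen to the ring, the methyl groups or the hydrogen on silicon? No: none of their bonds stands among the changes.

And what is new on the right? You now have a silyl enol ether. O9 bridges C5 and Si6, and C4 has become a terminal methylene end.

The geometries come from B3LYP-D3(BJ)/def2-SVP; the barriers, electronic energies in the gas phase, count from the reactant at its lowest located minimum. At B3LYP/def2-SVP this step's barrier is 34.8 kcal/mol, at B3LYP-D3(BJ)/def2-SVP 36.3 kcal/mol: a move by +1.5 kcal/mol. That move has a median of +1.0 kcal/mol in its class (83 steps computed alike) and runs from +0.1 kcal/mol to +1.7 kcal/mol in eight of ten: this step lies inside that span. The barrier at B3LYP/def2-SVP with the class's median added came within 0.9 kcal/mol of the barrier at B3LYP-D3(BJ)/def2-SVP in eight of ten or more of these steps: allow for as much on a next step of the class. For this step too the sum came within the allowance: 35.8 kcal/mol, 0.5 kcal/mol from its barrier at B3LYP-D3(BJ)/def2-SVP; with nothing added the two barriers lie 1.5 kcal/mol apart; this step is itself among the 83 steps counted.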